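As drawn in `C[C:2]#[N+:3][CH2-:8].C/[N:5]=[CH:1]/CCC#N>>C[C:2]1=[N:3][CH2:8][N:5](C)[C@H:1]1CCC#N`, a methyl group sits on C2, two hydrogens on C8, a methyl group on N5, and on C1 one hydrogen and a chain of two methylene groups that ends in a cyano group.

The step drawn here, read from left to right, is a 1,3-dipolar cycloaddition of a nitrile ylide to an imine.

What stands on the left? The nitrile ylide `[CH2-:8][N+:3]#[C:2]C` is a chain of C2, N3 and C8: C2 is triple-bonded to N3, N3 carries the formal positive charge, and C8 carries the formal negative charge. The imine `C/[N:5]=[CH:1]/CCC#N` has a double bond between C1 and N5.

What stands on the right? The product `C[C:2]1=[N:3][CH2:8][N:5](C)[C@H:1]1CCC#N` is a ring of five atoms, in the order C2, N3, C8, N5, C1, and it carries no formal charges. C1 is a stereocentre in the product, drawn with one definite configuration.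

Which bonds are new? C2-C1 is a new bond, and C8-N5 is a new bond; each joins one end of the ylide to one atom of the imine.

What is gone? No bond breaks as drawn. C1-N5 drops to a single bond, and the triple bond between C2 and N3 is drawn double in the ring.

The comparison is of electronic energies in the gas phase; by reaction energy is meant the difference between the separate, relaxed molecules of the two sides; the geometries come from B3LYP-D3(BJ)/def2-SVP and stay the same at both levels.

This step's reaction energy reads -63.2 kcal/mol at B3LYP-D3(BJ)/def2-SVP and -57.2 kcal/mol at B3LYP-D3(BJ)/def2-TZVP: the reaction energy shifts by +6.0 kcal/mol.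

For this class (45 counted steps), the median shift is +5.9 kcal/mol, with eight of ten between +5.2 kcal/mol and +7.0 kcal/mol; among those counted, this step lies inside that span.

Given a further step of the class, the class's rule gives its reaction energy at B3LYP-D3(BJ)/def2-TZVP as the one at B3LYP-D3(BJ)/def2-SVP plus 5.9 kcal/mol, give or take 1.1 kcal/mol, that span's farthest reach from its median; it is the shift's spread that the margin measures: how near either level comes to the true value is another matter.

On this step: -63.2 kcal/mol plus 5.9 kcal/mol gives -57.3 kcal/mol; at B3LYP-D3(BJ)/def2-TZVP the calculation gives -57.2 kcal/mol; 0.1 kcal/mol apart, inside the margin. On the same geometries the more reliable ωB97M-V/def2-TZVP gives this step a reaction energy of -68.0 kcal/mol.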